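`O=S(=O)(c1ccccc1)/[CH:5]=[CH:6]/[CH:9]=[CH2:3].FC(F)[CH:8]=[O:2]`

Note to self on this step: the bonds to make are C3-C8 and C5-O2. The step as drawn is `O=S(=O)(c1ccccc1)/[CH:5]=[CH:6]/[CH:9]=[CH2:3].FC(F)[CH:8]=[O:2]>>O=S(=O)(c1ccccc1)[C@@H:5]1[CH:6]=[CH:9][CH2:3][C@@H:8](C(F)F)[O:2]1`. No pair of atoms comes apart in the drawing; the other changes are changes of bond order. C3-C9 drops to a single bond, C6-C5 drops to a single bond, C8-O2 drops to a single bond, and C9-C6 rises to a double bond. C5 carries the phenylsulfonyl group at one end of the chain C5, C6, C9, C3, and C3 is the bare methylene end. C8 is the aldehyde carbon and carries the difluoromethyl group. Closing C3-C8 and C5-O2 gives a six-membered ring of C5, C6, C9, C3, C8 and O2, with a double bond left between C6 and C9, and with the two substituents on the ring carbons next to O2 and separated by it.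

As drawn, from left to right, this step is a hetero-Diels-Alder reaction of a diene with a heterodienophile.

The saddle point and the minima on both sides were optimised at B3LYP-D3(BJ)/def2-SVP. This saddle point is the exo one, its reacting atoms forming a ring of six atoms. Every other level here is a single point on those geometries. For my later self: a barrier is always a barrier at some level, so each number stays tied to its name. How high is the barrier at each of the other levels? How far does each one sit from the number at the geometry's own level? And what does the reaction energy come to at each level?

Unless the sentence names something else, read every energy as electronic energy at B3LYP-D3(BJ)/def2-SVP in the gas phase and every barrier as measured from the separated molecules. The calculation starts from a barrier of 13.5 kcal/mol at B3LYP-D3(BJ)/def2-SVP in the gas phase, in electronic energy, above the separated molecules. The first single point yields a barrier of 22.6 kcal/mol at B3LYP/6-31G(d)//B3LYP-D3(BJ)/def2-SVP in the gas phase, in electronic energy, above the separated molecules. The next one comes out as a barrier of 19.3 kcal/mol at M06-2X/6-311+G(d,p)//B3LYP-D3(BJ)/def2-SVP in the gas phase, in electronic energy, above the separated molecules. The third single point yields a barrier of 21.6 kcal/mol at ωB97M-V/def2-TZVP//B3LYP-D3(BJ)/def2-SVP in the gas phase, in electronic energy, above the separated molecules.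

Now the other end of the step, the product ring set against the two starting molecules. The geometry's own level has a reaction energy of -40.9 kcal/mol at B3LYP-D3(BJ)/def2-SVP in the gas phase, in electronic energy, between the separate, relaxed molecules of the two sides. The first single point yields a reaction energy of -30.2 kcal/mol at B3LYP/6-31G(d)//B3LYP-D3(BJ)/def2-SVP in the gas phase, in electronic energy, between the separate, relaxed molecules of the two sides. The next one comes out as a reaction energy of -40.3 kcal/mol at M06-2X/6-311+G(d,p)//B3LYP-D3(BJ)/def2-SVP in the gas phase, in electronic energy, between the separate, relaxed molecules of the two sides. The third has a reaction energy of -36.5 kcal/mol at ωB97M-V/def2-TZVP//B3LYP-D3(BJ)/def2-SVP in the gas phase, in electronic energy, between the separate, relaxed molecules of the two sides.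

Then the shifts of the barrier, in the same order of levels. Going from B3LYP-D3(BJ)/def2-SVP to B3LYP/6-31G(d)//B3LYP-D3(BJ)/def2-SVP, in electronic energy in the gas phase, raises the barrier, counted from the separated molecules, by 9.1 kcal/mol. Taking the next level, going from B3LYP-D3(BJ)/def2-SVP to M06-2X/6-311+G(d,p)//B3LYP-D3(BJ)/def2-SVP, in electronic energy in the gas phase, raises the barrier, counted from the separated molecules, by 5.8 kcal/mol. Finally, going from B3LYP-D3(BJ)/def2-SVP to ωB97M-V/def2-TZVP//B3LYP-D3(BJ)/def2-SVP, in electronic energy in the gas phase, raises the barrier, counted from the separated molecules, by 8.1 kcal/mol.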